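Which bonds change when this allyl vinyl ether rearranges, and how high is the barrier on each of its two paths?

Start with the drawing, `CC/[CH:7]=[CH:3]\[CH2:5][O:4][CH:1]=[CH2:9]`. O4 carries two carbon groups. On one side stands C1, a vinyl carbon that is double-bonded to the methylene end C9. On the other side stands C5, a methylene group joined to C3, and C3 is double-bonded to C7. C7 bears an ethyl group, drawn cis to C5 across that double bond. Read along the chain, the reacting atoms are C9, C1, O4, C5, C3 and C7, and they fall into two fragments of three atoms each: C9, C1, O4 and C5, C3, C7.

Written for the boat path, the change is `CC/[CH:7]=[CH:3]\[CH2:5][O:4][CH:1]=[CH2:9]>>CC[C@H:7]([CH2:9][CH:1]=[O:4])[CH:3]=[CH2:5]`. C9-C7 forms and O4-C5 breaks. C1-O4 rises to a double bond and C5-C3 rises to a double bond, while C9-C1 and C3-C7 each drop to a single bond. The product is an aldehyde with a stereocentre at C7, which carries the ethyl group.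

Both paths make and break these same bonds. What separates them is the shape of the ring of six reacting atoms at the transition state: a chair on one path, a boat on the other. As drawn, the boat path leads to `[CH2:5]=[CH:3][C@H:7](CC)[CH2:9][CH:1]=[O:4]` and the chair path to `[CH2:5]=[CH:3][C@@H:7](CC)[CH2:9][CH:1]=[O:4]`, but these two are mirror images, and each path gives both, since the ether is achiral.

What should the two shapes do, judging from the structures alone? The forecaster reasoned that the chair would let the two fragments stagger, with the groups on their ends kept apart. It expected the boat to stack the fragments face to face and to force eclipsing along the forming ring. The forecaster argued that the cis ethyl group on C7 would have to sit pseudoaxial in the chair, and that this would erode the chair's advantage. The forecaster thought that the boat would carry its own penalty in addition. The forecaster expected that the chair path would have the lower barrier, and that the ethyl group would reduce the gap somewhat.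

For the energies, the level is ωB97M-V/def2-TZVP//B3LYP-D3(BJ)/def2-SVP in the gas phase and the energies are given in electronic energy, unless something else is named; a barrier is counted from the reactant at its lowest located minimum. On the order of the two paths, the blind forecast that the chair path would have the lower barrier holds: the barrier in electronic energy above the reactant at its lowest located minimum at ωB97M-V/def2-TZVP//B3LYP-D3(BJ)/def2-SVP in the gas phase on the chair path, 33.3 kcal/mol, is lower than that on the boat path, 38.5 kcal/mol. The blind forecast of 4.0 kcal/mol for the gap by which the chair path would lie below the other, both barriers taken in electronic energy above the reactant at its lowest located minimum at ωB97M-V/def2-TZVP//B3LYP-D3(BJ)/def2-SVP in the gas phase, came out 1.2 kcal/mol too small, which counts as a hit.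

Now the plain figures. In the calculation, the barrier in electronic energy above the reactant at its lowest located minimum at ωB97M-V/def2-TZVP//B3LYP-D3(BJ)/def2-SVP in the gas phase of the boat path lies 5.2 kcal/mol above that of the chair path. As a verdict on the fork, the chair path is favoured over the boat path, of the paths computed. For a second reading of the two paths, the barrier in electronic energy above the reactant at its lowest located minimum at B3LYP-D3(BJ)/def2-SVP in the gas phase on the boat path, 32.3 kcal/mol, is higher than that on the chair path, 28.1 kcal/mol. On the product side, the reaction energy in electronic energy between the separate, relaxed molecules of the two sides at ωB97M-V/def2-TZVP//B3LYP-D3(BJ)/def2-SVP in the gas phase on the chair path, -17.7 kcal/mol, and that on the boat path, -17.7 kcal/mol, are about the same.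

Next come the transition states themselves, and one convention belongs here: by bond order is meant the Wiberg bond order in the IAO basis, by charge the IAO charge, at B3LYP-D3(BJ)/def2-SVP. Take the boat, where the optimised structure has C9-C7 at 2.47 Å and O4-C5 at 2.00 Å at the boat transition state. O4-C5 is further along than C9-C7 at the boat transition state. Turn to the chair, which has C9-C7 at 2.38 Å and O4-C5 at 1.93 Å at the chair transition state. At the chair transition state, C9-C7 is less advanced than O4-C5. Seen along each path as a whole, the transition state is central in both paths.

Now set the two saddle points side by side, one bond at a time. For the forming bond, C9-C7 at the boat transition state, 2.47 Å, is longer than that bond at the chair transition state, 2.38 Å. For the breaking bond, O4-C5 at the boat transition state, 2.00 Å, is longer than that bond at the chair transition state, 1.93 Å. As for the atoms at the ends of these two bonds, the two paths are about the same in the charge on C9, the charge on O4, the charge on C5 and the charge on C7, all at the transition state.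

Does the barrier go along with the O4-C5 distance at the transition state?

In this pair the lower barrier in electronic energy above the reactant at its lowest located minimum at ωB97M-V/def2-TZVP//B3LYP-D3(BJ)/def2-SVP in the gas phase goes with the shorter O4-C5 distance at the transition state.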